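Same two molecules on the board, two ways to join them. On the left we draw `c1ccc([C:6]#[N+:9][CH2-:3])cc1`, a chain of three atoms, C6, N9 and C3, with a phenyl group on C6 and a bare methylene end at C3. As drawn, N9 carries a positive charge and C3 a negative one. On the right we draw `Fc1cccc([C:4]#[CH:1])c1`, an alkyne in which C4 carries a fluorophenyl group, the fluorine meta to the alkyne, and C1 carries a hydrogen. The new bonds start from the two ends of the chain, C6 and C3, and the alkyne offers C1 and C4. That leaves us two pairings.

One pairing runs `c1ccc([C:6]#[N+:9][CH2-:3])cc1.Fc1cccc([C:4]#[CH:1])c1>>Fc1cccc([C:4]2=[CH:1][C:6](c3ccccc3)=[N:9][CH2:3]2)c1`. The substituted carbon C6 meets the unsubstituted carbon C1, and C3 meets C4: C6-C1 forms and C3-C4 forms. We call this the substituted carbon at unsubstituted carbon path. The other pairing runs `c1ccc([C:6]#[N+:9][CH2-:3])cc1.Fc1cccc([C:4]#[CH:1])c1>>Fc1cccc([C:4]2=[CH:1][CH2:3][N:9]=[C:6]2c2ccccc2)c1`. Now C6 meets the substituted carbon C4, and C3 meets C1: C6-C4 forms and C3-C1 forms. This one is the substituted carbon at substituted carbon path. On both, C1-C4 and C6-N9 each drop to a double bond as drawn.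

Each product is a five-membered ring with one nitrogen and no formal charge, and no hydrogen moves on the way there. The difference lies in how the aryl groups end up. In `Fc1cccc([C:4]2=[CH:1][C:6](c3ccccc3)=[N:9][CH2:3]2)c1` the two ring carbons that bear them, C4 and C6, are linked through C1. In `Fc1cccc([C:4]2=[CH:1][CH2:3][N:9]=[C:6]2c2ccccc2)c1` C4 and C6 are directly bonded.

We will follow the new bonds through their lengths and bond orders; bond orders are Wiberg bond orders in the IAO basis, at B3LYP-D3(BJ)/def2-SVP. Our questions for the board are these. How far has each new bond come at each transition state? How evenly do the two new bonds share the change? How high is each barrier, and can the two paths be told apart at all?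

We take the pairing of C6 with C1 and C3 with C4. The optimised structure has lengths of 2.33 Å for C6-C1 and 2.67 Å for C3-C4 at the transition state of the substituted carbon at unsubstituted carbon path. How much of the bonding is in place at that point? The two forming bonds have made 18% of their change in bond order on average. And how evenly is it shared? The structure comes to a synchronicity of 0.82 at the transition state of the substituted carbon at unsubstituted carbon path.

Now the same three questions for the pairing of C6 with C4 and C3 with C1. Its saddle point has lengths of 2.60 Å for C6-C4 and 2.38 Å for C3-C1 at the transition state of the substituted carbon at substituted carbon path. The two forming bonds have made 18% of their change in bond order on average. Here the structure comes to a synchronicity of 0.65 at the transition state of the substituted carbon at substituted carbon path.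

Now the energies, and the convention for them: the level is ωB97M-V/def2-TZVP//B3LYP-D3(BJ)/def2-SVP in the gas phase and the energies are given in electronic energy, unless something else is named; a barrier is counted from the separated molecules. How high are the two saddle points? The barrier in electronic energy above the separated molecules at ωB97M-V/def2-TZVP//B3LYP-D3(BJ)/def2-SVP in the gas phase on the substituted carbon at unsubstituted carbon path, 7.6 kcal/mol, and that on the substituted carbon at substituted carbon path, 7.8 kcal/mol, are about the same. Set side by side, the barrier in electronic energy above the separated molecules at ωB97M-V/def2-TZVP//B3LYP-D3(BJ)/def2-SVP in the gas phase of the substituted carbon at substituted carbon path and that of the substituted carbon at unsubstituted carbon path lie 0.2 kcal/mol apart, which counts as about the same. Where does that leave the fork? The substituted carbon at unsubstituted carbon path and the substituted carbon at substituted carbon path lie too close to name a winner.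

We can still ask where the two saddle points differ, one question at a time. Where do they stand along their paths? The transition state is early in both paths. What of the share of bond change at those points? The mean share of their change in bond order that the two forming bonds have made at the transition state of the substituted carbon at unsubstituted carbon path, 18%, and that at the transition state of the substituted carbon at substituted carbon path, 18%, are about the same. And the balance between the two new bonds? The synchronicity at the transition state of the substituted carbon at unsubstituted carbon path, 0.82, is larger than that at the transition state of the substituted carbon at substituted carbon path, 0.65.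

Two entries remain for the board. The products at the other end of each path come next: the reaction energy in electronic energy between the separate, relaxed molecules of the two sides at ωB97M-V/def2-TZVP//B3LYP-D3(BJ)/def2-SVP in the gas phase on the substituted carbon at substituted carbon path, -95.4 kcal/mol, is higher than that on the substituted carbon at unsubstituted carbon path, -97.3 kcal/mol. The board also takes a second pair of barriers: the barrier in electronic energy above the separated molecules at B3LYP-D3(BJ)/def2-SVP in the gas phase on the substituted carbon at unsubstituted carbon path, 3.8 kcal/mol, is higher than that on the substituted carbon at substituted carbon path, 2.6 kcal/mol.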